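Which bonds change in this step, and what margin belongs on the barrier of a further step of its class? In `O=C1CC[N+:1](=[CH2:4])[N-:8]1.C[Se][CH:3]=[CH2:5]>>C[Se][C@H:3]1[CH2:4][N:1]2CCC(=O)[N:8]2[CH2:5]1`, a methylseleno group sits on C3 and a carbonyl group sits next to N8. The step drawn here, read from left to right, is a 1,3-dipolar cycloaddition of an azomethine imine to an alkene. The molecule `[CH2:4]=[N+:1]1CCC(=O)[N-:8]1` is a five-membered ring of N1, N8, the carbonyl carbon and two methylene carbons. N8 bears a negative formal charge. N1 bears a positive formal charge and holds C4, a methylene end, through a double bond. The alkene `[CH2:5]=[CH:3][Se]C` has its double bond between C3 and C5, and C5 is a methylene end. C4-C3 forms, and N8-C5 forms. C4-N1 drops to a single bond, and C3-C5 drops to a single bond. In the product `C[Se][C@H:3]1[CH2:4][N:1]2CCC(=O)[N:8]2[CH2:5]1`, the atoms C3, C4, N1, N8 and C5 make up a five-membered ring that shares both nitrogen atoms with the ring holding the carbonyl group. Neither nitrogen bears a formal charge there, and C3 is drawn as a stereocentre. The structures are the gas-phase ones throughout, and a solvent model is laid on them in single-point calculations; a barrier is counted from the separated molecules; all barriers rest on electronic energies from B3LYP-D3(BJ)/def2-SVP. The transition state computed for this step is the exo one; the endo one lies lower in energy. This step's barrier stands at 7.8 kcal/mol in the gas phase and at 12.7 kcal/mol in a conductor-like polarizable continuum model of acetonitrile, and the shift is +4.9 kcal/mol. Across the 338 steps counted in this class, the median shift of the barrier is +3.4 kcal/mol; eight of ten lie between +1.4 kcal/mol and +5.2 kcal/mol; this step belongs to those counted and lies within that span. When a further step of the class is taken up, add 3.4 kcal/mol to its barrier in the gas phase to estimate the one in the conductor-like model of acetonitrile, the margin being 2.0 kcal/mol, the farthest that the span runs from its median; what the margin covers is the shift's spread among the counted steps, not a model's error; the margin of this class is larger than half of its median shift (2.0 kcal/mol against 3.4 kcal/mol): in eight of ten counted steps the barrier shifts the same way, by +1.4 kcal/mol at one end and +5.2 kcal/mol at the other, so the class gives the direction and not the size. For the step at hand, 7.8 kcal/mol plus 3.4 kcal/mol gives 11.2 kcal/mol; computed in the conductor-like model of acetonitrile, the barrier is 12.7 kcal/mol; the two lie 1.5 kcal/mol apart, inside the margin; with nothing added the gap would be 4.9 kcal/mol.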